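A: In `Cc1cccc[c:9]1[O:4]/[C:5](C)=[N:8]/C>>Cc1cccc[c:9]1[N:8](C)[C:5](C)=[O:4]`, C9 is a ring carbon that carries O4, and the ring atom next to C9 bears a methyl group.

B: And on the other side of O4?

A: O4 is bonded to C5, which also carries a methyl group and a double bond to N8. N8 carries a methyl group of its own and has no other substituent.

B: What differs on the right-hand side of the arrow?

A: On the right, the aryl ring stands on N8, and O4 is bonded to C5 alone. So C9-N8 forms and C9-O4 breaks.

B: Two bonds at C5 also differ between the drawings, as I read them.

A: Yes: O4-C5 rises to a double bond and C5-N8 drops to a single bond. The right-hand structure is therefore an amide, and N8 there has three carbon neighbours: C5, C9 and its methyl carbon.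

B: Does anything else change place? I count three methyl groups.

A: All three stay on the atoms that carry them on the left, and no hydrogen changes place. The ring keeps its six carbons. What travels is the aryl ring, which is attached through C9 at both ends of the step.

B: So C9 swaps one partner for another, oxygen on the left and nitrogen on the right, and it has the methyl-bearing ring carbon beside it on both sides of the arrow. How high is the saddle point for that shift?

A: No structure was relaxed in a solvent: each number there rests on single points at the gas-phase geometries and is set against the gas phase; energies are electronic, at B3LYP-D3(BJ)/def2-SVP, the barrier counted from the minimum at the reactant end of the path; 0.5 kcal/mol or less counts as about the same. The calculation finds a barrier of 41.5 kcal/mol in the gas phase for this step.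

B: The step itself remains the passage of C9 from O4 to N8.

A: The conductor-like model lowers the barrier by 1.7 kcal/mol in acetonitrile and lowers it by 0.9 kcal/mol in toluene. SMD lowers the barrier by 2.1 kcal/mol in acetonitrile and lowers it by 1.4 kcal/mol in toluene.

B: The conductor-like model and SMD lie within 0.5 kcal/mol of each other in the barrier, for each solvent.

A: By charge is meant the IAO charge.

B: The labelled atoms are the ring carbon C9, the oxygen O4, the carbon C5 and the nitrogen N8; at them C9-N8 forms, C9-O4 breaks, O4-C5 rises to a double bond and C5-N8 drops to a single bond.

A: At the transition state the labelled atoms bear about as much charge, signs aside, as at the reactant end of the path. In every 100 steps computed alike whose labelled atoms bear about as much charge, signs aside, at the transition state, acetonitrile in the conductor-like model lowers the barrier in 47, raises it in 18 and leaves it about the same in 35: this step belongs to the 47 with the lower barrier; in SMD acetonitrile lowers this step's barrier.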